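`[CH:2]#[N+:3][O-:7].CO[C:5]1=[CH:9]CCCC1=O>>CO[C@:5]12C(=O)CCC[C@H:9]1[O:7][N:3]=[CH:2]2`

`[CH:2]#[N+:3][O-:7].C[C:5]1=[CH:9]CCCC1=O>>C[C@:5]12C(=O)CCC[C@H:9]1[O:7][N:3]=[CH:2]2`

The two reactions drawn here belong to one class: read from left to right, each is a 1,3-dipolar cycloaddition of a nitrile oxide to an alkene.

What stays the same in the methoxy member and the methyl member is the nitrile oxide, `[CH:2]#[N+:3][O-:7]`: C2 carries a single hydrogen, a triple bond joins it to N3, and N3, formally positive, carries O7, formally negative. The frame of the alkene partner stays the same as well: a six-membered ring holding a ketone, with a double bond between C5 and C9. The ketone carbon sits right next to C5, while C9 carries one hydrogen and is joined to a ring methylene.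

In each reaction two bonds form, C2-C5 and O7-C9, and nothing breaks outright in the drawing. C5-C9 drops to a single bond. C2-N3, drawn triple on the left, is drawn double on the right.

The one change is the group on C5: a methoxy group in the methoxy member, joined through its oxygen, and a methyl group in the methyl member. It sits directly on a reacting atom, the one that gains the new bond to C2.

Each product has two rings. The new five-membered ring runs through C2, N3, O7, C9 and C5, and it shares C5 and C9 with the six-membered ring, whose ketone is untouched.

No structure is optimised anew for either level: the geometries are those of B3LYP-D3(BJ)/def2-SVP; a barrier means, for both members, the height above the separated molecules; no lower barrier is named where the two lie within 1.0 kcal/mol; all barriers here are electronic energies in the gas phase.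

At B3LYP-D3(BJ)/def2-SVP one finds a barrier of 13.2 kcal/mol for the methoxy member and of 9.5 kcal/mol for the methyl member: the methyl member has the lower barrier, by 3.7 kcal/mol.

The methoxy member comes to a barrier of 15.6 kcal/mol at B3LYP-D3(BJ)/def2-TZVP, the methyl member to one of 11.9 kcal/mol: the methyl member has the lower barrier, by 3.7 kcal/mol.

Set against B3LYP-D3(BJ)/def2-SVP, B3LYP-D3(BJ)/def2-TZVP moves the methoxy member's barrier by +2.4 kcal/mol and the methyl member's by +2.4 kcal/mol; the gap, the methyl member's barrier less the methoxy member's, stays at -3.7 kcal/mol: unchanged to the tenth.

Taking the counted pairs of the class together, 781 pairs of 884 reactions, a single barrier moves by a median of 2.8 kcal/mol, the gap of a pair by a median of 0.3 kcal/mol, signs left aside; eight of ten gaps stay within 0.7 kcal/mol; 445 of the pairs have a gap that is called at B3LYP-D3(BJ)/def2-SVP: at B3LYP-D3(BJ)/def2-TZVP the order is kept in 378 of these, turned round in none and too close to call in 67; this pair is one of those counted.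

As for a further pair of this class, the gap at B3LYP-D3(BJ)/def2-SVP carries over to B3LYP-D3(BJ)/def2-TZVP as it is, within 0.7 kcal/mol in eight cases of ten; a barrier by itself moves by 2.8 kcal/mol in the median, at least twice as far as a gap (0.3 kcal/mol); none of these numbers says how accurate either level is.

Worked on this pair: a move of 0.0 kcal/mol, within the allowance of 0.7 kcal/mol; the pair's order holds: the methyl member has the lower barrier at B3LYP-D3(BJ)/def2-SVP and at B3LYP-D3(BJ)/def2-TZVP.

How often such an estimate holds was counted on some computed cases of the class; for further cases it may hold less often.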